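Notes to self on this one. Start at the reactant end of the path, where no bond has started to change: `Cl[C:7]#[N+:5][O-:8].FC(F)(F)[N:4]=[CH2:9]>>FC(F)(F)[N:4]1[C:7](Cl)=[N:5][O:8][CH2:9]1`. As drawn, from left to right, this step is a 1,3-dipolar cycloaddition of a nitrile oxide to an imine.

Left of the arrow there are two separate molecules, with no bond between them yet. Take the nitrile oxide, `[O-:8][N+:5]#[C:7]Cl`, atom by atom. It is a chain of three reacting atoms, C7, N5 and O8, and its two ends are C7 and O8. C7-N5 is drawn as a triple bond. N5 carries the formal plus charge and O8 the formal minus charge, and O8-N5 is drawn as a single bond. C7 bears a chlorine atom. N5 and O8 bear nothing else.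

Now the imine, `[CH2:9]=[N:4]C(F)(F)F`. N4-C9 is drawn as a double bond. C9 is a methylene end with two hydrogens and no other group. N4 bears the trifluoromethyl group, attached through that group's carbon. So the substituents at the reacting atoms come to this list: one chlorine atom on C7, one trifluoromethyl group on N4, two hydrogens on C9.

Pairing the ends: C7 goes to N4 and O8 goes to C9. Two bonds form, both in the same step. C7-N4 is a new bond and O8-C9 is a new bond. C7-N5 drops to a double bond. N4-C9 drops to a single bond. O8-N5 is drawn single on both sides of the arrow, so the drawing alone gives it no change. Nothing drawn on the left disappears outright, and the formal charges are gone on the right.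

The product is `FC(F)(F)[N:4]1[CH2:9][O:8][N:5]=[C:7]1Cl`, a five-membered ring. Reading round it: N4, C7, N5, O8, C9, and back to N4. C7 keeps its chlorine atom and sits between N4 and N5. N4 keeps the trifluoromethyl group, so the chlorine-bearing carbon and the trifluoromethyl-bearing nitrogen are neighbours in the ring. C9 keeps its two hydrogens and sits between N4 and O8.

At the saddle point the reacting atoms form a ring of five atoms: C7, N4, C9, O8 and N5.

How far a bond has come means the share that it has made of its change in Wiberg bond order between the path's two ends; energies are electronic, at B3LYP-D3(BJ)/def2-SVP, in the gas phase, counted from the complex of the two partners. The step has a barrier of 10.5 kcal/mol and a reaction energy of -38.7 kcal/mol. The saddle point has C7-N4 at 2.15 Å (bond order 0.26) and O8-C9 at 2.20 Å (bond order 0.26). On the mean the two forming bonds have come 25% of their way at the saddle point; the 35 steps of its class computed alike show a median of 24%, eight of ten between 20% and 27%: this step lies inside that span. Up to a reaction energy of -33.2 kcal/mol, their median, these steps make up the more downhill half, with saddle points at a median of 23%; the other half at 25%: in this class the bonds have come less far at the saddle points of the more downhill steps; this step is of the more downhill half. Beside two other classes computed alike, from the most downhill on, each with its median reaction energy and the median of how far the bonds have come at its saddle points: 59 steps of the kind a 1,3-dipolar cycloaddition of a nitrile oxide to a nitrile: -52.5 kcal/mol, 21%; this step's own class, 35 steps: -33.2 kcal/mol, 24%; 65 steps of the kind a sulfoxide syn elimination: +1.2 kcal/mol, 50%. A next step of this step's class has 4 points to allow for around the class's median: eight of ten or more of its steps keep within that; less far the more downhill that next step is. At the more reliable ωB97M-V/def2-TZVP the median reaction energy for the sulfoxide syn elimination would be about +10 kcal/mol in place of +1.2 kcal/mol.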